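The step as drawn is `CCC[C:5]#[N+:3][S-:9].C[C:4]#[C:8]C(F)F>>CCC[c:5]1[n:3][s:9][c:4](C)[c:8]1C(F)F`. On the left, a propyl chain stands on C5, and C5 is joined to N3, which bears a formal positive charge. N3 in turn carries S9, which bears a formal negative charge. In the second reactant, C4 bears a methyl group and C8 bears a difluoromethyl group. Each of these three groups stands directly on an atom of the ring to come.

Which new bonds does the product need? Two bonds form: C5-C8 and S9-C4. They close a five-membered ring of C5, N3, S9, C4 and C8, and each of the three groups stays on its atom. The step drawn here, read from left to right, is a 1,3-dipolar cycloaddition of a nitrile sulfide to an alkyne.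

Where do the structures of this step come from, and what is open? The saddle point and the minima on both sides were optimised at B3LYP-D3(BJ)/def2-SVP, and every other level named below is a single point on those structures. Two questions remain: what barrier does each level give, and how large is each shift against the geometry's own level?

How high is the barrier at the level of the optimisation? What follows is electronic energy at B3LYP-D3(BJ)/def2-SVP in the gas phase wherever nothing else is named, with each barrier counted from the complex of the two partners. The optimised saddle point has a 13.5 kcal/mol barrier in electronic energy above the complex of the two partners at B3LYP-D3(BJ)/def2-SVP in the gas phase.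

What do the other levels give for this saddle point? The level that keeps the basis set of the optimisation assigns it a 16.2 kcal/mol barrier in electronic energy above the complex of the two partners at B3LYP/def2-SVP//B3LYP-D3(BJ)/def2-SVP in the gas phase. A change of basis set gives a 13.6 kcal/mol barrier in electronic energy above the complex of the two partners at B3LYP-D3(BJ)/6-31G(d)//B3LYP-D3(BJ)/def2-SVP in the gas phase. The next name in the row brings a 17.1 kcal/mol barrier in electronic energy above the complex of the two partners at ωB97X-D/def2-SVP//B3LYP-D3(BJ)/def2-SVP in the gas phase. That same name with a second basis set brings an 18.2 kcal/mol barrier in electronic energy above the complex of the two partners at ωB97X-D/def2-TZVP//B3LYP-D3(BJ)/def2-SVP in the gas phase. The row closes with a 16.0 kcal/mol barrier in electronic energy above the complex of the two partners at ωB97M-V/def2-TZVP//B3LYP-D3(BJ)/def2-SVP in the gas phase.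

Now the reaction energies, in the same order. The optimised minima have a reaction energy of -70.4 kcal/mol in electronic energy between the minima at the two ends of the path at B3LYP-D3(BJ)/def2-SVP in the gas phase. The single points then give a reaction energy of -66.7 kcal/mol in electronic energy between the minima at the two ends of the path at B3LYP/def2-SVP//B3LYP-D3(BJ)/def2-SVP in the gas phase and a reaction energy of -70.5 kcal/mol in electronic energy between the minima at the two ends of the path at B3LYP-D3(BJ)/6-31G(d)//B3LYP-D3(BJ)/def2-SVP in the gas phase. Next stand a reaction energy of -76.8 kcal/mol in electronic energy between the minima at the two ends of the path at ωB97X-D/def2-SVP//B3LYP-D3(BJ)/def2-SVP in the gas phase and a reaction energy of -76.2 kcal/mol in electronic energy between the minima at the two ends of the path at ωB97X-D/def2-TZVP//B3LYP-D3(BJ)/def2-SVP in the gas phase. The row ends with a reaction energy of -78.1 kcal/mol in electronic energy between the minima at the two ends of the path at ωB97M-V/def2-TZVP//B3LYP-D3(BJ)/def2-SVP in the gas phase.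

How large is each shift of the barrier against the level of the optimisation? Start with the level that shares its basis set: going from B3LYP-D3(BJ)/def2-SVP to B3LYP/def2-SVP//B3LYP-D3(BJ)/def2-SVP, in electronic energy in the gas phase, raises the barrier, counted from the complex of the two partners, by 2.7 kcal/mol. For the change of basis set, going from B3LYP-D3(BJ)/def2-SVP to B3LYP-D3(BJ)/6-31G(d)//B3LYP-D3(BJ)/def2-SVP, in electronic energy in the gas phase, moves the barrier, counted from the complex of the two partners, by 0.0 kcal/mol, which counts as about the same. Then comes the next name in the row: going from B3LYP-D3(BJ)/def2-SVP to ωB97X-D/def2-SVP//B3LYP-D3(BJ)/def2-SVP, in electronic energy in the gas phase, raises the barrier, counted from the complex of the two partners, by 3.6 kcal/mol. With its second basis set, going from B3LYP-D3(BJ)/def2-SVP to ωB97X-D/def2-TZVP//B3LYP-D3(BJ)/def2-SVP, in electronic energy in the gas phase, raises the barrier, counted from the complex of the two partners, by 4.6 kcal/mol. For the level that closes the row, going from B3LYP-D3(BJ)/def2-SVP to ωB97M-V/def2-TZVP//B3LYP-D3(BJ)/def2-SVP, in electronic energy in the gas phase, raises the barrier, counted from the complex of the two partners, by 2.4 kcal/mol.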